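A forecaster working from the structures alone sees the reaction as drawn, `C[C:9]#[N+:4][CH2-:8].O=[N+]([O-])c1ccc([C:2]#[CH:7])cc1>>C[C:9]1=[N:4][CH2:8][CH:7]=[C:2]1c1ccc([N+](=O)[O-])cc1`, together with the bonds that change, the level and the medium. Every number of the calculation stays hidden from that view: barrier, lengths and bond orders alike.

As drawn, from left to right, this step is a 1,3-dipolar cycloaddition of a nitrile ylide to an alkyne.

Partner A is `[CH2-:8][N+:4]#[C:9]C`, which bears N4, C8 and C9, and partner B is `[CH:7]#[C:2]c1ccc([N+](=O)[O-])cc1`, which bears C2 and C7.

In partner A, N4 stands between C9, which carries a methyl group, and C8, the methylene end. Partner B has its triple bond at the end of the molecule: C7 bears a hydrogen, and C2 is attached to a benzene ring that has a nitro group in the para position. The drawn product is a five-membered ring with one nitrogen in it. Two bonds form, C9-C2 and C8-C7, and each joins an atom of partner A to an atom of partner B. The triple bond C2-C7 drops to a double bond, and so does the triple bond N4-C9. The new ring runs through N4, C8, C7, C2 and C9, and it keeps the methyl group on C9 and the aryl ring on C2.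

The forecaster reasoned that the filled orbital of the dipole would steer the reaction by meeting the empty orbital of the alkyne. It reasoned that the para nitro group would lower that empty orbital and would make C7 the electrophilic site. The forecaster thought that negative charge pushed onto C2 would spread into the nitroaryl system. The forecaster judged, probably mistakenly, that the methylene carbon C8 would be the most nucleophilic end of the dipole, which in a simple nitrile ylide is usually the nitrile carbon, here C9. From that judgement the forecaster argued that C9-C2 would join two less complementary atoms. C8-C7 should therefore be the bond to form first, and C9-C2 should lag well behind at the transition state. With so reactive a dipole and so activated an alkyne, the forecaster expected an easy climb from the complex of the two partners. The forecaster reasoned that turning two pi bonds into two sigma bonds and closing a ring would release much energy, and that this would place the transition state early.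

The energies come first. The level is ωB97M-V/def2-TZVP//B3LYP-D3(BJ)/def2-SVP in the gas phase, the energies are given in enthalpy and a barrier is counted from the complex of the two partners, unless something else is named. Level after level on the same structures (the saddle point and the minima on both sides, from B3LYP-D3(BJ)/def2-SVP), the barrier in enthalpy above the complex of the two partners in the gas phase reads 5.8 kcal/mol at B3LYP-D3(BJ)/def2-SVP, 6.0 kcal/mol at B3LYP/6-31G(d), 7.6 kcal/mol at M06-2X/def2-TZVP, 4.5 kcal/mol at PBE0-D3(BJ)/def2-TZVP and 8.4 kcal/mol at ωB97M-V/def2-TZVP. The blind forecast of 7.0 kcal/mol for the barrier in enthalpy above the complex of the two partners at ωB97M-V/def2-TZVP//B3LYP-D3(BJ)/def2-SVP in the gas phase lies 1.4 kcal/mol under the calculated value and counts as a hit. Beyond the saddle point the path ends at the product, with a reaction energy of -89.6 kcal/mol between the minima at the two ends of the path, in enthalpy at ωB97M-V/def2-TZVP//B3LYP-D3(BJ)/def2-SVP in the gas phase.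

The geometry of the saddle point is the next question. The product end has C9-C2 measuring 1.50 Å at the product end of the path, and the optimised saddle point has C9-C2 measuring 2.58 Å at the transition state. The forecast of 2.75 Å for C9-C2 is 0.17 Å longer than the calculated value. For the other new bond the product end has C8-C7 measuring 1.50 Å at the product end of the path, and the saddle point has C8-C7 measuring 2.43 Å at the transition state. The forecast of 2.20 Å for C8-C7 is 0.23 Å shorter than the calculated value. Set side by side, C9-C2 at the transition state, 2.58 Å, is longer than C8-C7, 2.43 Å.

The frontier orbitals of the two partners come next. Partner A has the HOMO of partner A at -5.3 eV at B3LYP-D3(BJ)/def2-SVP and the LUMO of partner A at -0.1 eV at B3LYP-D3(BJ)/def2-SVP. Partner B has the HOMO of partner B at -7.3 eV at B3LYP-D3(BJ)/def2-SVP and the LUMO of partner B at -2.8 eV at B3LYP-D3(BJ)/def2-SVP. Across the pair, the gap from the HOMO of partner B to the LUMO of partner A at B3LYP-D3(BJ)/def2-SVP, 7.2 eV, is larger than the gap from the HOMO of partner A to the LUMO of partner B at B3LYP-D3(BJ)/def2-SVP, 2.5 eV.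

By bond order is meant the Wiberg bond order in the IAO basis, by charge the IAO charge, at B3LYP-D3(BJ)/def2-SVP. Charge passes between the partners on the way to the saddle point. Partner A has given up 0.21 e of charge at the transition state, and partner B has taken up 0.21 e of charge at the transition state.

Deforming each partner to its shape at the saddle point has a price, and the attraction between the two stands against it. The electronic distortion energy of partner B at B3LYP-D3(BJ)/def2-SVP in the gas phase, 4.3 kcal/mol, is smaller than that of partner A, 9.9 kcal/mol. The deformed pair then meets with an electronic interaction energy of -13.1 kcal/mol between the two distorted partners at the transition state at B3LYP-D3(BJ)/def2-SVP in the gas phase.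

How far have the bonds come at the saddle point? In the optimised structure the new bonds carry a bond order of 0.13 for C9-C2 at the transition state and a bond order of 0.23 for C8-C7. The triple bond of partner B retains a bond order of 2.60 for C2-C7, and the carbon-nitrogen bond of partner A shows a bond order of 1.41 for C8-N4. Along the path C9-C2 lags behind C8-C7. Along the path the bonds change in one stage. C9-C2 stands at 12% of its change in bond order at the transition state, and C8-C7 stands at 22% of its change in bond order. On average the two forming bonds stand at 17% of their change in bond order. The blind forecast that the transition state would be early holds: this is an early transition state.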